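The first thing a forecaster has to go on is the drawn step, `[H]/N=[C:7](\C)[N:3](N)/[CH:8]=[N:5]/C>>[H]/N=[C:7](\C)[N:5](C)/[CH:8]=[N:3]/N`. The forecaster pictured the amidine carbon C7 migrating along a nitrogen-carbon-nitrogen unit. In the reactant C7 bears a methyl group and an imine nitrogen and is bonded to N3. N3 carries an amino group and is bonded to C8, and C8 is doubly bonded to N5, which bears a methyl group. In the product C7 is bonded to N5. C7-N5 forms and N3-C7 breaks, while N3-C8 rises to a double bond and C8-N5 drops to a single bond. At the transition state the reacting atoms C7, N3, C8 and N5 form a ring of four atoms.

The forecaster expected a tight four-centre migration with help from N5. It reasoned that the lone pair of the imine nitrogen N5 should add to the electrophilic carbon C7 as N3 departs. The forecaster argued that C7 would keep its double bond to the external imine nitrogen and spread positive character onto that nitrogen. The forecaster thought that N3 would be a good leaving partner because its lone pair was already engaged with C8 and the adjacent amino group would weaken its bond to C7. The forecaster judged that the barrier would stay short of extreme. The two reacting bonds should be nearly equal partial bonds at the transition state. The forecaster expected C7-N5 to be slightly the shorter because N5 should be the better donor and the overall change should be mildly downhill, though this second reason mistakenly runs the Hammond postulate backwards, since a downhill step favours an earlier transition state with a longer forming bond. The forecaster concluded that the transition state would be central.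

What follows is electronic energy at M06-2X/def2-TZVP on geometries from B3LYP-D3(BJ)/def2-SVP in the gas phase wherever nothing else is named, with each barrier counted from the minimum at the reactant end of the path. The climb to the saddle point comes out as a barrier of 52.7 kcal/mol in electronic energy above the minimum at the reactant end of the path at M06-2X/def2-TZVP//B3LYP-D3(BJ)/def2-SVP in the gas phase. The blind forecast of 32.0 kcal/mol for the barrier in electronic energy above the minimum at the reactant end of the path at M06-2X/def2-TZVP//B3LYP-D3(BJ)/def2-SVP in the gas phase was 20.7 kcal/mol too low. The step closes with a reaction energy in electronic energy between the minima at the two ends of the path at M06-2X/def2-TZVP//B3LYP-D3(BJ)/def2-SVP in the gas phase that comes to 1.9 kcal/mol. At this level the step is slightly uphill, so the guess that it would be mildly downhill does not hold.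

The geometry comes next. The breaking bond opens with an N3-C7 distance of 1.41 Å at the reactant end of the path, and the saddle point has an N3-C7 distance of 1.76 Å at the transition state. The forecast of 1.97 Å for N3-C7 was 0.21 Å too long. The forming bond shows a C7-N5 distance of 1.64 Å, on the way to a C7-N5 distance of 1.40 Å at the product end of the path. The blind forecast of 1.92 Å for C7-N5 at the transition state was 0.28 Å too long. Side by side, C7-N5 at the transition state, 1.64 Å, is shorter than N3-C7, 1.76 Å.

Bond orders are Wiberg bond orders in the IAO basis and charges are IAO charges, at B3LYP-D3(BJ)/def2-SVP. The saddle point has C7-N5 with a bond order of 0.68 at the transition state and N3-C7 with a bond order of 0.55. The remaining two ring bonds have N3-C8 with a bond order of 1.37 and C8-N5 with a bond order of 1.52. The ring nitrogens can be read one at a time. The calculation sets a charge of -0.06 e on N3 at the reactant end of the path beside a charge of -0.20 e on N3 at the transition state. The other nitrogen has a charge of -0.34 e on N5 at the reactant end of the path and a charge of -0.15 e on N5 at the transition state. The migrating carbon has a charge of 0.25 e on C7 at the reactant end of the path and a charge of 0.30 e on C7 at the transition state.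

How far have the reacting bonds come? C7-N5 has covered 61% of the way to its product bond order, and N3-C7 has covered 50% of the way to its product bond order. On average the two forming and breaking bonds stand at 56% of their change in bond order. A further measure of the saddle point is a synchronicity of 0.90 at the transition state. On the look of this structure, the blind forecast that the transition state would be central holds: this is a central transition state.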